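The fluoro member: `C[C:1]1=[C:5](F)[CH2:9][S:6](=O)(=O)[CH2:7]1>>C[C:1]([C:5](F)=[CH2:9])=[CH2:7].O=[S:6]=O`. The 4-bromophenyl member: `C[C:1]1=[C:5](c2ccc(Br)cc2)[CH2:9][S:6](=O)(=O)[CH2:7]1>>C[C:1]([C:5](c1ccc(Br)cc1)=[CH2:9])=[CH2:7].O=[S:6]=O`. Each of the two reactions drawn here, read from left to right, is a cheletropic loss of sulfur dioxide from a 3-sulfolene to a diene.

One group separates the two members, and it stands on C5: the fluoro member has a fluorine atom there, and the 4-bromophenyl member has a benzene ring joined through one carbon, with bromine on the ring carbon opposite that link. The rest of the two drawings is identical. Each starting material is a cyclic sulfone, a five-membered ring of four carbons and one sulfur, with two oxygens on the sulfur. Going round the ring from sulfur, the atoms run S6, C7, C1, C5, C9 and back to S6. C1 carries a methyl group and is double-bonded to C5, while C7 and C9 are the two methylene carbons on S6. Two bonds break, C9-S6 and C7-S6, and the drawing shows none forming: the sulfur leaves with its two oxygens and the ring opens. C5-C1 drops to a single bond, and C9-C5 and C1-C7 each rise to a double bond. C5 has no bond to sulfur; it is the direct neighbour of C9, one end of a breaking bond. Both reactions give sulfur dioxide, `O=S=O`, and an open-chain diene that keeps the methyl group on C1 and the varied group on C5: `C=C(C)C(=C)F` from the fluoro member and `C=C(C)C(=C)c1ccc(Br)cc1` from the 4-bromophenyl member.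

Electronic energy and the gas phase apply to every barrier here; no lower barrier is named where the two lie within 1.0 kcal/mol; either member's barrier starts from the reactant at its lowest located minimum; one set of geometries, from B3LYP-D3(BJ)/def2-SVP, serves both levels. At B3LYP/def2-SVP one finds a barrier of 19.9 kcal/mol for the fluoro member and of 21.4 kcal/mol for the 4-bromophenyl member; the gap is 1.5 kcal/mol, and the lower barrier is the fluoro member's. The fluoro member's barrier stands at 20.0 kcal/mol and the 4-bromophenyl member's at 20.4 kcal/mol at B3LYP-D3(BJ)/def2-SVP: the two lie 0.4 kcal/mol apart, too close to call. From B3LYP/def2-SVP to B3LYP-D3(BJ)/def2-SVP the fluoro member's barrier moves by +0.1 kcal/mol and the 4-bromophenyl member's by -1.0 kcal/mol; the gap between the two, counted as the 4-bromophenyl member's barrier less the fluoro member's, changes from +1.5 kcal/mol to +0.4 kcal/mol, by 1.1 kcal/mol. For the 438 pairs counted in this class, which 294 reactions make up, the same change of level moves a barrier by 0.6 kcal/mol in the median and a pair's gap by 0.5 kcal/mol, sizes without sign; eight of ten gaps move by 1.1 kcal/mol or less; the order that is called at B3LYP/def2-SVP, in 287 pairs, stands at B3LYP-D3(BJ)/def2-SVP in 233, is turned round in none and is too close to call in 54; this pair is one of those counted. When a further pair of the class is taken up, the gap at B3LYP/def2-SVP carries over to B3LYP-D3(BJ)/def2-SVP as it is, within 1.1 kcal/mol in eight cases of ten; the barriers themselves move somewhat further: 0.6 kcal/mol in the median against 0.5 kcal/mol, less than twice as far; none of these numbers says how accurate either level is. The gap of this pair moves by 1.1 kcal/mol, which lies within the 1.1 kcal/mol that covers eight cases of ten; the pair's order, called at B3LYP/def2-SVP, comes too close to call at B3LYP-D3(BJ)/def2-SVP.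

How often such an estimate holds was counted on some computed cases of the class; for further cases it may hold less often.

On the same geometries the more reliable ωB97M-V/def2-TZVP gives barriers of 33.9 kcal/mol for the fluoro member and 35.0 kcal/mol for the 4-bromophenyl member.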